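Start with the groups as drawn in `C[c:1]1o[c:6](N)[cH:3][cH:5]1>>C[C@@:1]12O[C@:6]1(N)[CH:3]=[CH:5]2`: C1 carries a methyl group, C6 carries an amino group, and the ring oxygen is bonded to both of those carbons. C3 and C5 carry one hydrogen each and nothing else beyond the ring. Its class: steps of two public data sets, computed anew, in which bonds between the same elements form, break and change their order in the same pattern.

The reactant is a furan with two substituents: a five-membered ring of four carbons and one oxygen, with the methyl and amino groups on the two carbons flanking the oxygen. C6 therefore holds nitrogen and oxygen on the same carbon. Going round the ring, C1 is bonded to C5, C5 to C3, C3 to C6, and C6 back through the oxygen to C1. The drawing has two ring double bonds, C1-C5 and C6-C3, with a single bond C3-C5 between them. C1 and C6 share no bond in the reactant; their one link is the oxygen.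

This step is an isomerisation: both sides hold the same atoms, and no hydrogen changes place. C6-C1 forms across the ring, and it is the one new bond. C6-C3 drops to a single bond, C1-C5 drops to a single bond, and C3-C5 rises to a double bond. No bond breaks, so the oxygen stays attached to both carbons.

The product is bicyclic. The new bond C6-C1 is shared by a three-membered ring closed through the oxygen and a four-membered ring closed through C3 and C5. C1 now bears the methyl group, the oxygen, C5 and C6. C6 now bears the amino group, the oxygen, C3 and C1. Both are drawn as stereocentres.

Both barriers are electronic energies in the gas phase, counted from the minimum at the reactant end of the path, on geometries from B3LYP-D3(BJ)/def2-SVP. At M06-2X/def2-TZVP this step's barrier is 90.0 kcal/mol, at ωB97M-V/def2-TZVP 89.5 kcal/mol: a move by -0.5 kcal/mol. The 59 steps of its class computed alike show -1.2 kcal/mol in the median for that change, eight of ten between -2.1 kcal/mol and -0.6 kcal/mol: this step lies over the upper end of that span. Add the class's median to a barrier at M06-2X/def2-TZVP: in eight of ten or more of these steps the sum lay within 0.9 kcal/mol of the barrier at ωB97M-V/def2-TZVP; on a next step of the class allow for as much. For this step too the sum came within the allowance: 88.8 kcal/mol, 0.7 kcal/mol from its barrier at ωB97M-V/def2-TZVP; that allowance is the span's longer side: a step can lie beyond the nearer end of the span and within the allowance; taken as it is, the barrier at M06-2X/def2-TZVP misses that at ωB97M-V/def2-TZVP by 0.5 kcal/mol; this step is one of the 59 steps counted.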